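What happens in the step `C[N+:10](=[CH2:3])[CH-:5]/[CH:8]=[C:1](/c1cc(F)cc(F)c1)[CH3:9]>>C[N:10]([CH3:3])/[CH:5]=[CH:8]\[C:1](c1cc(F)cc(F)c1)=[CH2:9]`, and what are its energies?

C9 is a methyl carbon bound to C1, and C1 also carries a phenyl ring with two fluorine atoms. C1 is double-bonded to C8, C8 is joined to C5, and C5 stands on the positively charged N10. C5 carries the formal negative charge. N10 bears a methyl group and the methylene carbon C3, to which it is double-bonded. H9 sits on C9 and has to reach C3: H9-C3 forms and H9-C9 breaks. In the drawing, C9-C1 rises to a double bond, C8-C5 rises to a double bond, C1-C8 drops to a single bond and N10-C3 drops to a single bond. The step drawn here, read from left to right, is a [1,6] shift of hydrogen from a methyl group, cis to the dipole on the far carbon of the vinyl group, to the methylene end of a vinyl azomethine ylide, giving an N-methyl-1-aminodiene.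

Which lengths do the two bonds to H9 have at the saddle point, and how far has each come? Where between reactant and product does that point lie? Does H9 change its charge on the way there?

The optimised structure has a single imaginary frequency of 911i cm-1 and lengths of 1.50 Å for H9-C3 and 1.28 Å for H9-C9 at the transition state. The ends of the path have an H9-C9 distance of 1.12 Å at the reactant end of the path and an H9-C3 distance of 1.11 Å at the product end of the path. By bond order is meant the Wiberg bond order in the IAO basis, by charge the IAO charge, at B3LYP-D3(BJ)/def2-SVP. On that scale, H9-C3 has made 34% of its change in bond order at the transition state, and H9-C9 has made 35% of its change in bond order. H9-C9 and H9-C3 are about equally far along at the transition state, with a synchronicity of 0.98 at the transition state. Along the chain between C9 and C3, the same structure has C9-C1 with a bond order of 1.26 at the transition state and N10-C3 with a bond order of 1.23. The saddle point is early, and the path has a single stage. For the travelling hydrogen, the calculation places 0.13 e on H9 at the reactant end of the path and 0.13 e on H9 at the transition state.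

How high is the barrier, and where does the step end? For the energies, the setting, unless another is named: enthalpy, ωB97M-V/def2-TZVP//B3LYP-D3(BJ)/def2-SVP, the gas phase, with a barrier measured from the minimum at the reactant end of the path. The step has a 2.7 kcal/mol barrier above the minimum at the reactant end of the path, in enthalpy at ωB97M-V/def2-TZVP//B3LYP-D3(BJ)/def2-SVP in the gas phase. It ends with a reaction energy that comes to -24.6 kcal/mol between the minima at the two ends of the path, in enthalpy at ωB97M-V/def2-TZVP//B3LYP-D3(BJ)/def2-SVP in the gas phase.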